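`CCC[CH2:4][C:2]Cl`

H4-C4 has to break and H4-C2 has to form in `CCC[CH2:4][C:2]Cl>>CCC/[CH:4]=[CH:2]/Cl`. As drawn, from left to right, this step is a 1,2-shift of hydrogen in a singlet carbene.

Reading the left side: C2 is the carbene carbon, bonded to chlorine, to C4 and to nothing else. C4 is a methylene carbon carrying H4, a second hydrogen and the propyl chain. On the right, C2 carries chlorine and the former H4, while C4 keeps its other hydrogen and the chain. C4-C2 rises to a double bond in the drawing.

Open points for later me: how long are the two bonds to H4 at the transition state? How far has each one come by then? Where does that point lie between reactant and product? Which way does charge move among the three atoms? How high is the climb, and where does the step end?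

Lengths come next. The end points are H4-C4 at 1.12 Å at the reactant end of the path and H4-C2 at 1.09 Å at the product end of the path. The optimised saddle point has lengths of 1.33 Å for H4-C2 and 1.30 Å for H4-C4 at the transition state.

For progress, a convention: the charges are IAO charges and the bond orders are of Wiberg's kind, in the IAO basis, at B3LYP-D3(BJ)/def2-SVP. On that basis, H4-C2 has covered 45% of the way to its product bond order at the transition state, and H4-C4 has covered 47% of the way to its product bond order. Across the pair, the two forming and breaking bonds have made 46% of their change in bond order on average. The third bond in the drawing has a bond order of 1.46 for C4-C2. As for position, the transition state is central. For the shape of the path, along the path the bonds change in one stage.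

Now the charges, each atom at both points. The carbon giving up H4 has a charge of -0.25 e on C4 at the reactant end of the path and then a charge of -0.10 e on C4 at the transition state. The carbene carbon has a charge of -0.14 e on C2 at the reactant end of the path and then a charge of -0.28 e on C2 at the transition state. The travelling hydrogen has a charge of 0.17 e on H4 at the reactant end of the path and then a charge of 0.24 e on H4 at the transition state.

Now energies: energies are given in free energy (low modes after Grimme, 1 M) at ωB97M-V/def2-TZVP//B3LYP-D3(BJ)/def2-SVP in the gas phase, unless something else is named, and a barrier is counted from the reactant at its lowest located minimum. The climb comes out as a 6.9 kcal/mol barrier in free energy (low modes after Grimme, 1 M) above the reactant at its lowest located minimum at ωB97M-V/def2-TZVP//B3LYP-D3(BJ)/def2-SVP in the gas phase. The step closes with a reaction energy in free energy (low modes after Grimme, 1 M) between the separate, relaxed molecules of the two sides at ωB97M-V/def2-TZVP//B3LYP-D3(BJ)/def2-SVP in the gas phase that comes to -56.6 kcal/mol.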